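`Cl[C:2]#[N+:6][N-:9]c1ccccc1.Br[C:5]#[CH:3]>>Cl[c:2]1[n:6][n:9](-c2ccccc2)[c:5](Br)[cH:3]1`

`Cl[C:2]#[N+:6][N-:9]c1ccccc1.C[C:5]#[CH:3]>>C[c:5]1[n:9](-c2ccccc2)[n:6][c:2](Cl)[cH:3]1`

Taken from left to right as drawn, each of the two reactions is a 1,3-dipolar cycloaddition of a nitrile imine to an alkyne.

One group separates the two structures: the bromo member has a bromine atom on C5 where the methyl member has a methyl group. The left-hand side of each reaction holds two separate molecules. One is the same in both members: a chain in which chlorine-bearing C2 is triple-bonded to N6, N6 carries a positive formal charge and is bonded to N9, and N9 carries a negative formal charge and a phenyl ring. The other is an alkyne with a C3-C5 triple bond, C3 bearing hydrogen and C5 bearing the varied group. The right-hand side of each reaction holds one molecule, built on a five-membered ring of C2, C3, C5, N9 and N6. Two bonds are new there: C2-C3 and N9-C5. The triple bonds C2-N6 and C3-C5 are gone, and so are the formal charges on N6 and N9. On the left-hand side the varied group sits on C5, an end of the triple bond. On the right-hand side it sits on the same atom, a ring atom that carries the new N9-C5 bond and stands next to the phenyl-bearing N9.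

Neither the level nor the medium changes: each number is a reaction energy at B3LYP-D3(BJ)/def2-SVP in the gas phase; which member has the lower, that is the more negative, reaction energy is said only for differences above 1.0 kcal/mol; both reaction energies are defined alike: the difference between the separate, relaxed molecules of the two sides, with the left-hand side subtracted; reactants and products keep the structures optimised at B3LYP-D3(BJ)/def2-SVP, where their harmonic frequencies are computed as well; a molecule's zero-point-corrected energy takes in, beside the electronic energy, the energy that its harmonic vibrations keep at absolute zero. In electronic energy the bromo member shows a reaction energy of -115.1 kcal/mol, the methyl member one of -111.4 kcal/mol; the difference comes to 3.7 kcal/mol, and the lower value belongs to the bromo member. The bromo member has a reaction energy of -110.0 kcal/mol in the zero-point-corrected energy, the methyl member one of -105.6 kcal/mol: a difference of 4.4 kcal/mol, and the bromo member lies lower. On paper, the methyl member's reaction forwards and the bromo member's backwards add up to an exchange, whose energy is the methyl member's reaction energy less the bromo member's. Between electronic energy and the zero-point-corrected energy the shifts in reaction energy are +5.1 kcal/mol for the bromo member, +5.8 kcal/mol for the methyl member; the difference was +3.7 kcal/mol and becomes +4.4 kcal/mol: a change of 0.7 kcal/mol. In this class, where 190 pairs of 199 reactions are counted, the median shift of a reaction energy is 5.9 kcal/mol in size, the median change of a difference 0.1 kcal/mol; eight in ten differences change by 0.4 kcal/mol or less; a lower member can be named in electronic energy in 136 pairs: in the zero-point-corrected energy the same member is lower in 135, the other in none, and the call is too close in 1; the pairs counted for the class include this pair. If a pair is a new one of this class, the difference in electronic energy is kept as the estimate in the zero-point-corrected energy, with 0.4 kcal/mol either way covering eight cases out of ten; the ranking is kept in 135 of 136 ranked pairs; a difference changes by 0.1 kcal/mol in the median, a reaction energy on its own shifts by 5.9 kcal/mol: at least twice as much; the counts compare one setting with the other and give no verdict on the harmonic treatment. This pair: a change of 0.7 kcal/mol in the difference, outside the 0.4 kcal/mol that covers eight pairs in ten; in electronic energy as in the zero-point-corrected energy, the lower reaction energy belongs to the bromo member.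

How often such an estimate holds was counted on some computed cases of the class; for further cases it may hold less often.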